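Which bonds have to be made and broken in `C=CC[N+:3](=[CH2:4])[O-:7].C/[CH:8]=[CH:2]/[N+](=O)[O-]>>C=CC[N:3]1[CH2:4][C@H:8](C)[C@@H:2]([N+](=O)[O-])[O:7]1`?

As drawn, from left to right, this step is a 1,3-dipolar cycloaddition of a nitrone to an alkene.

The bonds to make are C4-C8 and O7-C2, and each joins an atom of one molecule to an atom of the other. Of the drawn double bonds, C4-N3 drops to a single bond, and C8-C2 drops to a single bond. Now the nitrone, `C=CC[N+:3](=[CH2:4])[O-:7]`. N3 bears the formal positive charge and carries an allyl group; it is double-bonded to C4, a methylene end, and singly bonded to O7, which bears the formal negative charge. In the alkene, `C/[CH:8]=[CH:2]/[N+](=O)[O-]`, C8 carries a methyl group and one hydrogen, C2 carries a nitro group and one hydrogen, and those two groups stand trans across C8-C2. The product, `C=CC[N:3]1[CH2:4][C@H:8](C)[C@@H:2]([N+](=O)[O-])[O:7]1`, has a new five-membered ring made of N3, C4, C8, C2 and O7; N3 and O7 bear no formal charge in it, and C8 and C2 are now stereocentres. The saddle point of this step is exo, with the nitro group as the reference group.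

One level throughout, B3LYP-D3(BJ)/def2-SVP, gas phase, geometries and harmonic frequencies included; in this class two molecules meet at the saddle point; each barrier is taken from the separated molecules. Zero-point energy is what a molecule's vibrations keep at absolute zero; a barrier takes in its change from starting point to saddle point. This step's barrier: 2.8 kcal/mol in electronic energy, 4.6 kcal/mol with zero-point energy; the correction is +1.8 kcal/mol. The class is counted over 319 steps: their median correction is +1.6 kcal/mol, and four in five of them fall between +1.2 kcal/mol and +1.9 kcal/mol; the step told here lies inside that range. For a further step of the class: its electronic barrier plus 1.6 kcal/mol, margin 0.4 kcal/mol: enough in at least four of five counted steps. Here: 4.4 kcal/mol by the sum, 4.6 kcal/mol by the calculation: 0.2 kcal/mol apart, inside the margin.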